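`Brc1ccc(CC[S@H+:4][SiH2-:5])cc1`

Note to self on what one saddle point's barrier can mean. Start with the drawing. S4 carries three groups: H4, Si5 and a two-carbon chain ending in a benzene ring with bromine para to the chain. Si5 holds two hydrogens of its own. The formal charges sit on neighbouring atoms, plus on S4 and minus on Si5. The whole step as drawn: `Brc1ccc(CC[S@H+:4][SiH2-:5])cc1>>Brc1ccc(CC[S:4][SiH3:5])cc1`. Reading across, Si5-H4 forms, S4-H4 breaks, and both formal charges are gone on the right, while the chain and the ring stay untouched. The step drawn here, read from left to right, is a shift of a hydrogen from sulfur to silicon in the Lewis adduct of a silylene with a single thiol molecule, the second half of the insertion into the S-H bond, computed in the gas phase.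

Questions for this step. How high is the saddle point above the reactant? Which number do I quote once the kind of energy changes? And from which zero does the count start?

The convention comes first. The level is ωB97M-V/def2-TZVP//B3LYP-D3(BJ)/def2-SVP in the gas phase, the energies are given in electronic energy and a barrier is counted from the reactant at its lowest located minimum, unless something else is named. On that footing, the calculation gives a barrier of 19.6 kcal/mol at ωB97M-V/def2-TZVP//B3LYP-D3(BJ)/def2-SVP in the gas phase, in electronic energy, above the reactant at its lowest located minimum.

Now the kinds of energy, one at a time, starting from that bare electronic value. With zero-point energy included, the step has a barrier of 17.2 kcal/mol at ωB97M-V/def2-TZVP//B3LYP-D3(BJ)/def2-SVP in the gas phase, in electronic energy with zero-point energy, above the reactant at its lowest located minimum. Next on the ladder is enthalpy, with a barrier of 17.0 kcal/mol at ωB97M-V/def2-TZVP//B3LYP-D3(BJ)/def2-SVP in the gas phase, in enthalpy, above the reactant at its lowest located minimum. Free energy with harmonic vibrations comes then, at a barrier of 18.0 kcal/mol at ωB97M-V/def2-TZVP//B3LYP-D3(BJ)/def2-SVP in the gas phase, in free energy (harmonic, 1 atm), above the reactant at its lowest located minimum.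

Low modes after Grimme means that each vibration's entropy lies between that of a harmonic oscillator and that of a free rotor, the softer the vibration the closer to the rotor, while zero-point energy and enthalpy stay harmonic. That treatment brings a barrier of 17.7 kcal/mol at ωB97M-V/def2-TZVP//B3LYP-D3(BJ)/def2-SVP in the gas phase, in free energy (low modes after Grimme, 1 atm), above the reactant at its lowest located minimum.

The last rung is the standard state. The harmonic treatment now yields a barrier of 18.0 kcal/mol at ωB97M-V/def2-TZVP//B3LYP-D3(BJ)/def2-SVP in the gas phase, in free energy (harmonic, 1 M), above the reactant at its lowest located minimum, and the Grimme treatment yields a barrier of 17.7 kcal/mol at ωB97M-V/def2-TZVP//B3LYP-D3(BJ)/def2-SVP in the gas phase, in free energy (low modes after Grimme, 1 M), above the reactant at its lowest located minimum.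

Now the zero. Every count so far starts from the reactant at its lowest located minimum. The path also has a minimum at its reactant end, a starting point of its own. From there the step shows a barrier of 18.0 kcal/mol at ωB97M-V/def2-TZVP//B3LYP-D3(BJ)/def2-SVP in the gas phase, in electronic energy, above the minimum at the reactant end of the path.

Where does the step lead? The path ends with a -47.6 kcal/mol reaction energy at ωB97M-V/def2-TZVP//B3LYP-D3(BJ)/def2-SVP in the gas phase, in electronic energy, between the minima at the two ends of the path. The calculation also has a -46.6 kcal/mol reaction energy at B3LYP-D3(BJ)/def2-SVP in the gas phase, in electronic energy, between the minima at the two ends of the path.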